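Student: How does the ring in this reaction come apart, and how high is its barrier?

Tutor: Start with what is drawn: `CC(=O)O[C:6]1=[C:3](C)[CH2:4][N:5]=[N:9][CH2:7]1>>CC(=O)O[C:6]([C:3](C)=[CH2:4])=[CH2:7].[N:5]#[N:9]`. On the left stands `CC(=O)O[C:6]1=[C:3](C)[CH2:4][N:5]=[N:9][CH2:7]1`, a six-membered ring with two nitrogen atoms side by side and one carbon-carbon double bond. Walk round it by the labels. C6 carries the ester oxygen, and C3, its neighbour, carries a methyl group. C3 and C6 are joined by the ring's carbon-carbon double bond. Each of the two is bonded to a methylene carbon: C3 to C4, and C6 to C7. C4 is bonded to N5, C7 is bonded to N9, and N5 and N9 share the nitrogen-nitrogen double bond. The two halves of the ring differ in what sits on C3 and on C6: the methyl group on one side, the ester group on the other.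

On the right stand two molecules. One is `[N:5]#[N:9]`, dinitrogen. The other is `[CH2:4]=[C:3](C)[C:6](=[CH2:7])OC(C)=O`, in which C4 and C7 are the methylene ends of a diene. Now compare the two sides. C4-N5 breaks and C7-N9 breaks. C4-C3 rises to a double bond, and so does C6-C7. C3-C6 drops to a single bond. N9-N5 ends up as the triple bond of dinitrogen. The ester group and the methyl group stay on the carbons that carry them.

The step drawn here, read from left to right, is a retro-Diels-Alder loss of dinitrogen from a 3,6-dihydropyridazine to a diene.

What could be said from the structures alone? One would expect both carbon-nitrogen bonds to lengthen in a single event, with no intermediate on the way. The forecaster reasoned that dinitrogen would be an exceptionally stable molecule to lose and that the organic fragment would gain a conjugated diene. A step with so large a driving force should have an early transition state, with the carbon-nitrogen bonds moderately stretched. The forecaster reasoned from the same driving force to a figure for the barrier. The forecaster argued that the two breaking bonds would be unequal. The ester oxygen on C6 could support electron density shifting toward C7 as C7-N9 stretched. The methyl group on C3 would be a weaker donor for C4. C7-N9 should therefore run ahead of C4-N5. A mild difference of that kind should still leave a single stage.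

Now we can walk along the path in the calculation. For the figures that come next, energies are given in electronic energy at B3LYP-D3(BJ)/def2-SVP in the gas phase, unless something else is named, and a barrier is counted from the minimum at the reactant end of the path. For the bonds, by bond order is meant the Wiberg bond order in the IAO basis, by charge the IAO charge.

Keep your eye on the two bonds that break, C4-N5 and C7-N9, and on the energy beside them. Here is a point on the way up: 25% into the stretch of the path in which the bonds change, the electronic energy at B3LYP-D3(BJ)/def2-SVP in the gas phase stands at 11.6 kcal/mol above the minimum at the reactant end of the path; C4-N5 is 1.80 Å long (bond order 0.64), C7-N9 is 1.79 Å long (0.65).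

Where does the transition state lie? The transition state lies at 29% of the stretch of the path in which the bonds change. Judging its position along the stretch: the blind forecast that the transition state would be early holds: judged by how far the bond changes have come, the transition state is early.

How high is that pass? For the saddle point the calculation gives a barrier in electronic energy above the minimum at the reactant end of the path at B3LYP-D3(BJ)/def2-SVP in the gas phase that comes to 11.9 kcal/mol. Right beside it stands a barrier in electronic energy above the minimum at the reactant end of the path at ωB97M-V/def2-TZVP//B3LYP-D3(BJ)/def2-SVP in the gas phase that comes to 14.8 kcal/mol. The blind forecast of 27.0 kcal/mol for the barrier in electronic energy above the minimum at the reactant end of the path at B3LYP-D3(BJ)/def2-SVP in the gas phase was 15.1 kcal/mol too high.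

Do the two carbon-nitrogen bonds change together or one after the other? The blind forecast that C7-N9 would change before C4-N5 along the path does not hold: along the path C4-N5 and C7-N9 change together. At the saddle point itself, C4-N5 and C7-N9 are about equally far along at the transition state.

And the form of the whole path? The blind forecast that the path would run in one stage holds: the path has a single stage.

Now cross the pass and look at the same two bonds once more, with the energy beside them. 48% into the stretch of the path in which the bonds change, the electronic energy at B3LYP-D3(BJ)/def2-SVP in the gas phase stands at 5.5 kcal/mol above the minimum at the reactant end of the path; C4-N5 is 2.04 Å long (bond order 0.30), C7-N9 is 2.03 Å long (0.31). At 48% of that stretch the path is not yet at its end: the energy there lies 35.1 kcal/mol above the minimum at the product end of the path. The whole step has a reaction energy in electronic energy between the minima at the two ends of the path at B3LYP-D3(BJ)/def2-SVP in the gas phase that comes to -29.6 kcal/mol.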